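On the left of `C[C:2]1=[C:1](CC#N)[CH2:7][C:8](=[O:6])[CH2:4]1>>C[C:2]([C:1](CC#N)=[CH2:7])=[CH2:4].[C-:8]#[O+:6]` stands a ring of carbon atoms with a ketone in it: C8 carries the oxygen O6. The ring has five atoms as drawn: C1, C2, C4, C7 and C8. On either side of C8 is a methylene carbon, C7 on one side and C4 on the other. Each of these is joined to one end of the ring's double bond: C7 to C1 and C4 to C2. C1 bears a cyanomethyl group and C2 bears a methyl group, so neither end of that double bond carries a hydrogen.

Now the right side. Four of the five ring carbons remain in an open chain, with C7 and C4 as its methylene ends, and C8 is the one that leaves. It goes with O6 as carbon monoxide, drawn with a minus charge on carbon and a plus charge on oxygen. Two molecules come out of one.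

The bond changes can be read off the drawing like an inventory. C7-C8 breaks and C4-C8 breaks, and no new bond forms between atoms that were apart. C7-C1 rises to a double bond, C2-C4 rises to a double bond, and C1-C2 drops to a single bond. So the ring's one double bond gives way to two, in a diene with C1 and C2 at its centre. C8-O6 goes from the double bond of the ketone to the triple bond drawn in carbon monoxide. The methyl group and the cyanomethyl group stay on C2 and C1, and the cyano group is untouched on the drawing. How high is the barrier to pushing carbon monoxide out of this ring?

Each number in a solvent rests on single points at the gas-phase geometries, in electronic energy at B3LYP-D3(BJ)/def2-SVP, and is set against the gas phase; the barrier is counted from the minimum at the reactant end of the path; up to 0.5 kcal/mol counts as about the same. The calculation finds a barrier of 55.9 kcal/mol in the gas phase for this step. For acetonitrile, the conductor-like model raises the barrier by 2.6 kcal/mol; SMD raises it by 4.6 kcal/mol. For toluene, the conductor-like model raises the barrier by 1.4 kcal/mol; SMD raises it by 3.6 kcal/mol. In the conductor-like model the barrier comes out 1.2 kcal/mol higher in acetonitrile than in toluene. The charges are IAO charges. The labelled atoms are the ring carbons C1, C2, C4, C7 and C8 and the ketone oxygen O6, and the bonds that change at them are C7-C8, C4-C8, C7-C1, C2-C4, C1-C2 and C8-O6. At the transition state the labelled atoms bear 0.42 e less charge, signs aside, than at the reactant end of the path. In every 100 steps computed alike whose labelled atoms bear over 0.10 e less charge, signs aside, at the transition state, acetonitrile in the conductor-like model lowers the barrier in 31, raises it in 34 and leaves it about the same in 35: this step belongs to the 34 with the higher barrier; in SMD acetonitrile raises this step's barrier.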